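Student: What happens along the path of this reaction: `COC(=O)[N-:9][N+:7](C)=[CH2:4].FC[C:5]#[CH:6]>>COC(=O)[N:9]1[N:7](C)[CH2:4][CH:6]=[C:5]1CF`?

Tutor: Let us take it slowly and begin with the drawing. On the left-hand molecule, N9 bears the negative formal charge and the methoxycarbonyl group, which is an ester group. Its neighbour N7 bears the positive formal charge and a methyl group, and N7 is double-bonded to C4, a methylene end. On the alkyne, C5 bears the fluoromethyl group and C6 bears a hydrogen. Keep C4 and N9 in view on one molecule, C5 and C6 on the other.

The step drawn here, read from left to right, is a 1,3-dipolar cycloaddition of an azomethine imine to an alkyne.

The product as drawn holds a five-membered ring. Walking round it from N9, you meet N7, C4, C6 and C5, and then N9 again. Two bonds form to close it, C4-C6 and N9-C5. In the same step C4-N7 drops to a single bond, and C6-C5, drawn triple in the alkyne, is drawn double in the ring. The fluoromethyl group stays on C5, which is now bonded to N9, and the hydrogen stays on C6, which is now bonded to C4. The methyl group stays on N7, and the ester group stays on N9.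

All of that can be read from the drawing. What it leaves open is the path between the two ends, and for that we turn to the calculation. Two conventions hold from here on. Energies are given in electronic energy at B3LYP-D3(BJ)/def2-SVP in the gas phase and a barrier is counted from the complex of the two partners, unless something else is named. The bond orders are of Wiberg's kind, in the IAO basis.

The path runs in one stage. Now keep your eye on the atom pairs C4, C6 and N9, C5 along that path: once 25% of the stretch of the path in which the bonds change lies behind, the electronic energy at B3LYP-D3(BJ)/def2-SVP in the gas phase has come to 6.8 kcal/mol above the complex of the two partners; C4-C6 measures 2.29 Å (bond order 0.24), N9-C5 measures 2.42 Å (0.16).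

Where, then, does the transition state lie? 30% of the stretch of the path in which the bonds change lies before the transition state. At the transition state the two forming bonds stand, on average, at 24% of their change in bond order; under 40% counts as early and over 60% as late, so it is early; the per cent of the stretch measures something else, the place on the way.

How high does it stand? The calculation finds a barrier that comes to 7.1 kcal/mol in electronic energy above the complex of the two partners at B3LYP-D3(BJ)/def2-SVP in the gas phase. Right beside it stands a barrier that comes to 10.6 kcal/mol in electronic energy above the complex of the two partners at ωB97M-V/def2-TZVP//B3LYP-D3(BJ)/def2-SVP in the gas phase.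

Do the two new bonds, C4-C6 and N9-C5, change together or one after the other? Along the path N9-C5 lags behind C4-C6. C4-C6 reaches half of its change at 42% of the stretch of the path in which the bonds change, and N9-C5 reaches half of its change at 61% of that stretch.

Now look at the same atom pairs once more: once 74% of the stretch of the path in which the bonds change lies behind, the electronic energy at B3LYP-D3(BJ)/def2-SVP in the gas phase has come to 20.4 kcal/mol below the complex of the two partners; C4-C6 measures 1.57 Å (bond order 0.93), N9-C5 measures 1.90 Å (0.69).

At 74% of that stretch the path is not yet at its end: the energy there lies 40.8 kcal/mol above the minimum at the product end of the path. The step carries a reaction energy that comes to -61.2 kcal/mol in electronic energy between the minima at the two ends of the path at B3LYP-D3(BJ)/def2-SVP in the gas phase.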